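Notes to self on this step. The bonds to make and break, by label, come straight off the drawn reaction: `C[Si](C)(C)[C:7]1=[CH:4][C@H:8](C)[C:2](=O)[O:3][CH2:9]1>>C[Si](C)(C)[C:7](/[CH:4]=[CH:8]/C)=[CH2:9].O=[C:2]=[O:3]`. As drawn, from left to right, this step is a retro-hetero-Diels-Alder loss of carbon dioxide from a 3,6-dihydro-2-pyranone to a diene.

The reactant is `C[C@H:8]1[CH:4]=[C:7]([Si](C)(C)C)[CH2:9][O:3][C:2]1=O`, a six-membered ring with one oxygen atom in it. Walking round it by label: C2 is the carbonyl carbon, bonded to its outer oxygen, to the ring oxygen O3 and to C8. O3 is bonded to the methylene carbon C9, and C9 to C7. C7 is double-bonded to C4, and C4 is bonded to C8.

Now what each reacting atom carries, as drawn. C7 carries the trimethylsilyl group and no hydrogen. C4 carries one hydrogen. C8 is the stereocentre: it carries a methyl group and one hydrogen, and it stands next to the carbonyl carbon C2. C9 carries two hydrogens and stands next to the silyl-bearing C7.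

Two bonds break: C8-C2 and C9-O3. Both are ring bonds, and cutting both takes the C2-O3 unit out of the ring. That unit, with the outer oxygen still on C2, is carbon dioxide, `O=[C:2]=[O:3]`, and O3-C2 rises to a double bond.

The remaining atoms C9, C7, C4 and C8 stay connected as a chain of four carbons. In that chain C8-C4 rises to a double bond, C7-C9 rises to a double bond, and C4-C7 drops to a single bond. The result is the diene `[CH2:9]=[C:7](/[CH:4]=[CH:8]/C)[Si](C)(C)C`. C9 is now a methylene end, C7 still carries the trimethylsilyl group, and C8 still carries its methyl group and one hydrogen, with that methyl group drawn trans to C7 across the C4-C8 double bond. The stereocentre at C8 is gone.

Bookkeeping: no new connection appears between atoms that were apart in the reactant. Every new double bond lies between atoms already bonded there. The reactant has two double bonds as drawn, C4-C7 and the carbonyl, and the products have four, two in each molecule.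

Question for this step: where on the path does the saddle point stand for C8-C2 and C9-O3?

A bond's progress is the share made of its change in Wiberg bond order from end to end of the path; the energies, electronic, in the gas phase, at B3LYP-D3(BJ)/def2-SVP, count from the minimum at the reactant end of the path. The barrier comes to 39.0 kcal/mol, the reaction energy to +0.3 kcal/mol. The saddle point in numbers: C8-C2 1.83 Å (bond order 0.56) and C9-O3 2.14 Å (bond order 0.29). On the mean the two breaking bonds have come 55% of their way at the saddle point; the 409 steps of its class computed alike show a median of 53%, eight of ten between 50% and 56%: this step lies at the upper edge of that span, within a point of its end. Halved at the median of their reaction energies, -0.4 kcal/mol, these steps show a median of 53% at the saddle points of the half with the lower reaction energies and of 54% in the other half: within a point of each other: in this class the two halves do not part; this step is of the half with the higher reaction energies. From class to class: of the 87 classes computed alike, the third whose median reaction energies are the most downhill (-107.9 kcal/mol to -31.5 kcal/mol) has its classes' saddle points at a median of 27%, the middle third 39%, the third at the uphill end (-9.5 kcal/mol to +39.7 kcal/mol) 51%; this step's class, at -0.4 kcal/mol, is of the last third; for related steps textbooks know this direction, the more downhill the earlier the saddle point, as the Hammond postulate. In 0 of every 100 steps of this step's class the bond that stands in C8-C2's place is further along at the saddle point than the one in C9-O3's, in 100 the other way round; in 0 the two are level or no call can be made; in this step C9-O3 is the further along. In this step's class the bonds have come within 3 points of the class's median in eight of ten or more of the steps: so much to allow for on a next step of the class.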